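Which bonds have to be made and broken in `FC(F)(F)[C:2]([CH:5]=[C:1]=[O:4])=[O:8].C[C:7](c1cccc(Cl)c1)=[O:9]>>C[C@@:7]1(c2cccc(Cl)c2)[O:8][C:2](C(F)(F)F)=[CH:5][C:1](=[O:4])[O:9]1`?

As drawn, from left to right, this step is a [4+2] cycloaddition of an alpha-oxoketene with a carbonyl compound to a 1,3-dioxin-4-one.

Two bonds have to be made: O8-C7 and C1-O9. As drawn, none breaks outright; three double bonds each give up one of their two bonds instead. O8-C2 drops to a single bond, C5-C1 drops to a single bond, and C7-O9 drops to a single bond. Between them, C2-C5 rises to a double bond.

Now look at where those atoms sit. The ketene `[O:4]=[C:1]=[CH:5][C:2](=[O:8])C(F)(F)F` offers a chain of four atoms: O8 is doubly bound to C2, C2 is singly bound to C5, and C5 is doubly bound to C1. C1 is the ketene carbon, and it also carries O4 by a double bond. Beyond the chain, C2 bears a trifluoromethyl group and C5 bears one hydrogen.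

The other molecule, `C[C:7](=[O:9])c1cccc(Cl)c1`, is an aryl methyl ketone. It offers only its carbonyl group, C7 doubly bound to O9. C7 bears a methyl group and a phenyl ring, and that ring has a chlorine atom meta to the carbon attached to C7.

The product, `C[C@:7]1(c2cccc(Cl)c2)[O:9][C:1](=[O:4])[CH:5]=[C:2](C(F)(F)F)[O:8]1`, has a new six-membered ring made of C7, O8, C2, C5, C1 and O9. C7 now bears two ring oxygens beside its methyl and aryl groups, and it is drawn as a stereocentre. C1 bears the ring oxygen O9 and O4 as a carbonyl oxygen. The trifluoromethyl group on C2 stands on the new ring double bond.

Geometries from B3LYP-D3(BJ)/def2-SVP; on them electronic energies in the gas phase, barriers from the complex of the two partners. Counted from the separated molecules this step's barrier at B3LYP-D3(BJ)/def2-SVP is negative, -4.0 kcal/mol: the two first bind to a complex 11.6 kcal/mol below them, and the saddle point still lies below where they started; so the barriers here count from that complex. The depth of the complex is no sharp number here: in a double-zeta basis close partners borrow each other's basis functions, and that lowers both the complex and the transition state by a few kcal/mol against the separated molecules. This step's barrier reads 7.6 kcal/mol at B3LYP-D3(BJ)/def2-SVP and 9.9 kcal/mol at ωB97M-V/def2-TZVP, a move by +2.3 kcal/mol. The class's own record, 248 steps computed alike: a median move of +3.2 kcal/mol, eight of ten from +2.1 kcal/mol to +3.8 kcal/mol: this step lies inside that span. The barrier at B3LYP-D3(BJ)/def2-SVP with the class's median added came within 1.1 kcal/mol of the barrier at ωB97M-V/def2-TZVP in eight of ten or more of these steps: allow for as much on a next step of the class. This step's own sum, 10.8 kcal/mol, misses its barrier at ωB97M-V/def2-TZVP by 0.9 kcal/mol: within the allowance; taken as it is, the barrier at B3LYP-D3(BJ)/def2-SVP misses that at ωB97M-V/def2-TZVP by 2.3 kcal/mol; this step is itself among the 248 steps counted.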